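I start with what has to change in `CC(C)(C1CC1)[C:3]#[CH:9].C[B:8](Cl)[Cl:6]>>CC(C)(C1CC1)/[C:3](=[CH:9]/[Cl:6])[B:8](C)Cl`: C3-B8 forms, C9-Cl6 forms, B8-Cl6 breaks. So two bonds form and one breaks. C3-C9 is drawn triple on the left and double on the right. C3 carries the carbon with two methyl groups and the three-membered ring. C9 is the terminal alkyne carbon with its hydrogen. B8 starts with a methyl group and two chlorines, and ends with a methyl group, one chlorine and C3. Cl6 moves from B8 to C9.

As drawn, from left to right, this step is a haloboration of an alkyne, boron and the halogen adding to one side over four centres.

The structures give me the bonds. They give me no energy. For that I need the saddle point between the two sides, and I take it from the optimisation at B3LYP-D3(BJ)/def2-SVP, where the saddle point and the minima on both sides were found. Every other level here is a single point on those geometries. I put my questions down plainly. How high is the climb from the separated molecules? How far does that number differ from level to level? And what does each level give for the reaction energy?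

Energies are given in electronic energy at B3LYP-D3(BJ)/def2-SVP in the gas phase and a barrier is counted from the separated molecules, unless something else is named.

For the climb, the calculation gives a barrier of 16.0 kcal/mol at B3LYP-D3(BJ)/def2-SVP in the gas phase, in electronic energy, above the separated molecules. Beside that barrier stands a reaction energy of -15.0 kcal/mol at B3LYP-D3(BJ)/def2-SVP in the gas phase, in electronic energy, between the separate, relaxed molecules of the two sides.

Now I take the basis sets one after another, and the functional stays for the moment. This single point yields a barrier of 20.3 kcal/mol at B3LYP-D3(BJ)/def2-TZVP//B3LYP-D3(BJ)/def2-SVP in the gas phase, in electronic energy, above the separated molecules. Set against B3LYP-D3(BJ)/def2-SVP, B3LYP-D3(BJ)/def2-TZVP//B3LYP-D3(BJ)/def2-SVP raises the barrier, counted from the separated molecules, by 4.3 kcal/mol; both barriers are in electronic energy in the gas phase. For the reaction I write down a reaction energy of -11.3 kcal/mol at B3LYP-D3(BJ)/def2-TZVP//B3LYP-D3(BJ)/def2-SVP in the gas phase, in electronic energy, between the separate, relaxed molecules of the two sides.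

I keep that basis set and turn to another functional. Here I get a barrier of 21.9 kcal/mol at M06-2X/def2-TZVP//B3LYP-D3(BJ)/def2-SVP in the gas phase, in electronic energy, above the separated molecules. Set against B3LYP-D3(BJ)/def2-SVP, M06-2X/def2-TZVP//B3LYP-D3(BJ)/def2-SVP raises the barrier, counted from the separated molecules, by 5.9 kcal/mol; both barriers are in electronic energy in the gas phase. The two sides then stand at a reaction energy of -10.4 kcal/mol at M06-2X/def2-TZVP//B3LYP-D3(BJ)/def2-SVP in the gas phase, in electronic energy, between the separate, relaxed molecules of the two sides.

Then I go back to the basis set of the optimisation and take two further functionals, one after the other. The next single point comes out with a barrier of 13.0 kcal/mol at PBE0-D3(BJ)/def2-SVP//B3LYP-D3(BJ)/def2-SVP in the gas phase, in electronic energy, above the separated molecules. Set against B3LYP-D3(BJ)/def2-SVP, PBE0-D3(BJ)/def2-SVP//B3LYP-D3(BJ)/def2-SVP lowers the barrier, counted from the separated molecules, by 3.0 kcal/mol; both barriers are in electronic energy in the gas phase. Its entry for the reaction is a reaction energy of -17.9 kcal/mol at PBE0-D3(BJ)/def2-SVP//B3LYP-D3(BJ)/def2-SVP in the gas phase, in electronic energy, between the separate, relaxed molecules of the two sides.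

One level remains on my list. Its single point brings a barrier of 17.9 kcal/mol at ωB97X-D/def2-SVP//B3LYP-D3(BJ)/def2-SVP in the gas phase, in electronic energy, above the separated molecules. Set against B3LYP-D3(BJ)/def2-SVP, ωB97X-D/def2-SVP//B3LYP-D3(BJ)/def2-SVP raises the barrier, counted from the separated molecules, by 1.9 kcal/mol; both barriers are in electronic energy in the gas phase. I close the list with a reaction energy of -15.8 kcal/mol at ωB97X-D/def2-SVP//B3LYP-D3(BJ)/def2-SVP in the gas phase, in electronic energy, between the separate, relaxed molecules of the two sides.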